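Which bonds have to be made and broken in `FC(F)(F)O[C:9]1=[CH:8][CH2:5]O[CH2:6]1>>FC(F)(F)O[c:9]1[cH:8][cH:5]o[cH:6]1.[H][H]`?

As drawn, from left to right, this step is a loss of dihydrogen from a five-membered ring (a 1,4-elimination across the ring).

One bond is made, H5-H6, and two are broken, H5-C5 and C6-H6. H5 comes off C5, H6 comes off C6, and the new bond joins these two hydrogens into dihydrogen, the second product.

What kind of molecule gives them up? The reactant is a dihydrofuran: a ring of four carbons and one oxygen, with one carbon-carbon double bond. Going round the ring, C9 is doubly bonded to C8, C8 is singly bonded to C5, C5 is bonded to the ring oxygen, the ring oxygen to C6, and C6 closes the ring at C9.

How do the two carbons that give up hydrogen stand to each other? C5 and C6 are bonded to the ring oxygen and have no bond to each other. The ring oxygen stands between them on one side, and C8 and C9 stand between them on the other. Both are methylene carbons, and each carries one hydrogen that leaves and one that stays.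

What sits next to those two carbons? Each has the ring oxygen as a neighbour, and there the two are alike. Their carbon neighbours differ. C5 is bonded to C8, which bears one hydrogen. C6 is bonded to C9, which bears no hydrogen and carries the trifluoromethoxy group: an oxygen bonded to C9 and to a trifluoromethyl group. This group therefore stands one atom away from C6, on the carbon beside it, and C5 has only a hydrogen-bearing carbon beside it.

What becomes of the ring? It ends as a furan that carries the same group on C9. Written with alternating bonds, the product has C5-C8 and C9-C6 risen to double bonds, and C8-C9 drops to a single bond. C5 and C6 end with one hydrogen each, C8 keeps its hydrogen, and the ring oxygen stays bonded to C5 and C6.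

Energies are electronic, at B3LYP-D3(BJ)/def2-SVP in the gas phase, counted from the minimum at the reactant end of the path; how far a bond has come means the share made of its change in Wiberg bond order between the path's two ends. 52.6 kcal/mol is the barrier, +14.2 kcal/mol the reaction energy. The saddle point in numbers: H5-H6 1.05 Å (bond order 0.43), H5-C5 1.51 Å (bond order 0.46) and C6-H6 1.52 Å (bond order 0.45).

At the saddle point the three forming and breaking bonds have come 48% of their way on the mean; its class, 128 steps computed alike, has a median of 47%, with eight of ten from 45% to 55%: this step lies inside that span. Halved at the median of their reaction energies, +10.1 kcal/mol, these steps show a median of 45% at the saddle points of the less uphill half and of 48% in the other half: in this class the bonds have come less far at the saddle points of the less uphill steps; this step is of the more uphill half. Its class beside two others computed alike, in the order of their median reaction energies; each gives that median and the median of how far the bonds have come at the saddle points: a retro-Diels-Alder loss of dinitrogen from the bicyclic adduct of an azine and an alkene, 196 steps: -35.2 kcal/mol, 39%; a 1,3-dipolar cycloaddition of a nitrone to an alkene, 415 steps: -20.9 kcal/mol, 39%; this step's class, 128 steps: +10.1 kcal/mol, 47%. In this step's class the bonds have come within 8 points of the class's median in eight of ten or more of the steps: so much to allow for on a next step of the class; less far the less uphill that next step is.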